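Every bond stays on both sides of this step. The fused ring frame stays whole, and the chlorinated benzene ring stays whole. Start and end are drawn alike. I look at `[Cl:1][c:8]1[c:4](-[n:9]2[c:3]3c(c4C(=O)NC(=O)c4c4cc[cH:7]n34)c[n:6]2)[cH:5]ccc1`. The imide ring sits at the far edge of the frame, away from the moving part. The aryl ring hangs on N9 of the pyrazole ring, and the moving part is N9-C4. The step is the passage of two linked aromatic rings through a common plane. I count the neighbours on each side of that bond. Around N9-C4, C3 belongs to a fused ring, N6 is bare, C8 bears a chlorine and C5 bears a hydrogen. I turn the aryl ring in my head. Going through the plane brings C3 past C5 and N6 past C8. A neural network potential named OrbMol v2 produced both energies and geometries. A blind forecast came first, made from the drawing alone.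

The forecaster began with the neighbours of N9 and the bay-like contact that the pyrrole carbon bearing H7 made with the aryl ring. At the start, the forecaster reasoned, the aryl ring stood well out of the fused plane, for the chlorine and H7 both argued against conjugation, and conjugation across a nitrogen-aryl bond was weak anyway. A little overlap remained, though, and the chlorine could settle against the open N6 side, so the forecaster stopped short of a full right angle. In the passage, the forecaster saw chlorine sliding past the N6 lone pair at a real cost, softened by angle opening. H5 was pressed against H7, yet the forecaster judged that clash eased by the splayed outer angles of the small rings and by in-plane bending and buckling of the fused frame. With no strong conjugation gain to pay any of this back, the forecaster added the chlorine side to the somewhat dearer hydrogen side and committed to one figure.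

Now the calculation speaks. The potential imitates ωB97M-V in def2-TZVPD. I take its answers in order. The measure is gas-phase electronic energy, from the starting form, where nothing else is named. The step takes a climb of 24.6 kcal/mol in electronic energy to the saddle point, and it carries a free energy barrier of 25.3 kcal/mol at 298 K (low modes treated after Grimme). One starting conformer lies behind the barrier. Do start and end sit level? End minus start comes to 0.1 kcal/mol in electronic energy, and the two count as level. In free energy at 298 K the end lies at 0.1 kcal/mol against the start. Now I hold the forecast against the barrier. For the barrier in electronic energy the forecast came to 14.0 kcal/mol, 10.6 kcal/mol too low.

Next I follow the rings themselves. How far do they turn? The angle between the two ring planes moves from about 70° through 24° at the transition state to about 70°. For the twist at the start the guess was 72°, about 2° too wide. The dihedral angle C3-N9-C4-C8 is 141° at the saddle point. Does the turning bond stretch? N9-C4 goes from 1.42 Å at the start to 1.44 Å at the transition state and to 1.42 Å at the end. At the saddle point the angle N9-C4-C5 comes to 120°; it is 119° at the start and 119° at the end. Which atoms meet at the top of the path? At the transition state, where C3 meets C5, H7···H5 is down to 1.73 Å. Where N6 passes C8, N6···Cl1 closes to 2.77 Å in the transition state. I stop at the edge of what I have. The passage with C3 facing C8 was not computed.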